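`C[C:5]([CH:6]=[CH2:1])=[CH2:7].C[C:2](C)=[CH:9]C(=O)C(F)(F)F`

Start with what sits on the atoms that must react. In the hydrocarbon, C1 and C7 are the two methylene ends of a four-carbon chain, C6 carries one hydrogen and C5 carries a methyl group. In the other partner, C2 carries two methyl groups, and its double-bond neighbour C9 carries one hydrogen and the trifluoroacetyl group. The reaction as drawn is `C[C:5]([CH:6]=[CH2:1])=[CH2:7].C[C:2](C)=[CH:9]C(=O)C(F)(F)F>>C[C:5]1=[CH:6][CH2:1][C:2](C)(C)[C@H:9](C(=O)C(F)(F)F)[CH2:7]1`.

As drawn, from left to right, this step is a Diels-Alder reaction.

Two bonds form, C1-C2 and C7-C9, so C1 joins the carbon bearing the two methyl groups and C7 joins the carbon bearing the trifluoroacetyl group. The drawn product has a six-membered ring. C6-C5 rises to a double bond. C1-C6, C5-C7 and C2-C9 each drop to a single bond.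

The saddle point and the minima on both sides were optimised at B3LYP-D3(BJ)/def2-SVP in gas phase, and every other level here is a single point on those geometries. At the saddle point the reacting atoms form a ring of six atoms, with the exo shape. How high is the barrier to this step, and how far does that figure differ from level to level? How much energy does the step release?

For the energies, unless the sentence names something else, read every energy as electronic energy at B3LYP-D3(BJ)/def2-SVP in the gas phase and every barrier as measured from the separated molecules. The level of the optimisation itself gives a 14.3 kcal/mol barrier above the separated molecules, in electronic energy at B3LYP-D3(BJ)/def2-SVP in the gas phase. The first single point gives a 25.4 kcal/mol barrier above the separated molecules, in electronic energy at B3LYP/6-31G(d)//B3LYP-D3(BJ)/def2-SVP in the gas phase. The next one comes to an 18.9 kcal/mol barrier above the separated molecules, in electronic energy at B3LYP-D3(BJ)/def2-TZVP//B3LYP-D3(BJ)/def2-SVP in the gas phase. With that same basis set, three other levels remain. One yields a 16.0 kcal/mol barrier above the separated molecules, in electronic energy at PBE0-D3(BJ)/def2-TZVP//B3LYP-D3(BJ)/def2-SVP in the gas phase. Another has a 20.9 kcal/mol barrier above the separated molecules, in electronic energy at M06-2X/def2-TZVP//B3LYP-D3(BJ)/def2-SVP in the gas phase. The remaining one gives a 22.3 kcal/mol barrier above the separated molecules, in electronic energy at ωB97X-D/def2-TZVP//B3LYP-D3(BJ)/def2-SVP in the gas phase.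

Now the energy of the whole step, in the same order of levels. The optimisation level has a reaction energy of -40.4 kcal/mol between the separate, relaxed molecules of the two sides, in electronic energy at B3LYP-D3(BJ)/def2-SVP in the gas phase. The first single point gives a reaction energy of -29.4 kcal/mol between the separate, relaxed molecules of the two sides, in electronic energy at B3LYP/6-31G(d)//B3LYP-D3(BJ)/def2-SVP in the gas phase. Next stands a reaction energy of -31.7 kcal/mol between the separate, relaxed molecules of the two sides, in electronic energy at B3LYP-D3(BJ)/def2-TZVP//B3LYP-D3(BJ)/def2-SVP in the gas phase. Then comes a reaction energy of -43.3 kcal/mol between the separate, relaxed molecules of the two sides, in electronic energy at PBE0-D3(BJ)/def2-TZVP//B3LYP-D3(BJ)/def2-SVP in the gas phase. The calculation continues with a reaction energy of -39.9 kcal/mol between the separate, relaxed molecules of the two sides, in electronic energy at M06-2X/def2-TZVP//B3LYP-D3(BJ)/def2-SVP in the gas phase. The series closes with a reaction energy of -41.1 kcal/mol between the separate, relaxed molecules of the two sides, in electronic energy at ωB97X-D/def2-TZVP//B3LYP-D3(BJ)/def2-SVP in the gas phase.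

Now each single point against the level of the optimisation, again in that order, for the barrier. In electronic energy in the gas phase, the change from B3LYP-D3(BJ)/def2-SVP to B3LYP/6-31G(d)//B3LYP-D3(BJ)/def2-SVP raises the barrier, counted from the separated molecules, by 11.1 kcal/mol. Next, in electronic energy in the gas phase, the change from B3LYP-D3(BJ)/def2-SVP to B3LYP-D3(BJ)/def2-TZVP//B3LYP-D3(BJ)/def2-SVP raises the barrier, counted from the separated molecules, by 4.6 kcal/mol. Then, in electronic energy in the gas phase, the change from B3LYP-D3(BJ)/def2-SVP to PBE0-D3(BJ)/def2-TZVP//B3LYP-D3(BJ)/def2-SVP raises the barrier, counted from the separated molecules, by 1.7 kcal/mol. After that, in electronic energy in the gas phase, the change from B3LYP-D3(BJ)/def2-SVP to M06-2X/def2-TZVP//B3LYP-D3(BJ)/def2-SVP raises the barrier, counted from the separated molecules, by 6.6 kcal/mol. Finally, in electronic energy in the gas phase, the change from B3LYP-D3(BJ)/def2-SVP to ωB97X-D/def2-TZVP//B3LYP-D3(BJ)/def2-SVP raises the barrier, counted from the separated molecules, by 8.0 kcal/mol.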